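`CC(C)(C)/[N:3]=[C:5](\C)[O:9][C:8](C)=O`

A tert-butyl group sits on N3, a methyl group sits on C5, and C8 carries a methyl group and a carbonyl oxygen, in the step drawn as `CC(C)(C)/[N:3]=[C:5](\C)[O:9][C:8](C)=O>>CC(C)(C)[N:3]([C:8](C)=O)[C:5](C)=[O:9]`. The step drawn here, read from left to right, is a Mumm rearrangement. On the left stands `C[C:8](=O)[O:9]/[C:5](C)=[N:3]/C(C)(C)C`, an open chain with no ring in it. N3 has two neighbours here, the central carbon of the tert-butyl group and C5, and it carries no hydrogen. C5 is double-bonded to N3 and single-bonded to O9. O9 links C5 to C8, the carbonyl carbon of an acetyl group, and it has no other partner. On the right stands `C[C:8](=O)[N:3]([C:5](C)=[O:9])C(C)(C)C`, an imide in which N3 has three carbon neighbours and two acetyl groups share that nitrogen. N3-C8 forms as the new bond, and O9-C8 breaks: C8 passes from O9 to N3. C5-N3 drops to a single bond. C5-O9 rises to a double bond, and O9 ends up as the carbonyl oxygen on C5. Each reaction energy is taken between the reactant and the product, each at its lowest located minimum; both levels are run on one set of geometries, from B3LYP-D3(BJ)/def2-SVP; electronic energies in the gas phase are used throughout. This step's reaction energy reads -6.8 kcal/mol at B3LYP/def2-SVP and -9.9 kcal/mol at B3LYP-D3(BJ)/def2-SVP: a shift of -3.1 kcal/mol. In this class, with 147 steps counted, the same change of level shifts the reaction energy by -2.5 kcal/mol in the median, by -3.3 kcal/mol to -1.1 kcal/mol in eight of ten; this step, one of those counted, lies inside that span. Given a further step of the class, its reaction energy at B3LYP/def2-SVP less 2.5 kcal/mol stands for the one at B3LYP-D3(BJ)/def2-SVP, with a margin of 1.4 kcal/mol (how far that span reaches from its median); it is the shift's spread that the margin measures: how near either level comes to the true value is another matter. Applied to this step, the rule turns -6.8 kcal/mol into -9.3 kcal/mol (less 2.5 kcal/mol), against -9.9 kcal/mol at B3LYP-D3(BJ)/def2-SVP, a gap of 0.6 kcal/mol, inside the margin.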